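Look at the step as drawn, `FC(F)[C:7]1=[CH:2][C@@H:6](c2ccccc2)[N:1]=[N:8][CH2:5]1>>FC(F)[C:7](/[CH:2]=[CH:6]/c1ccccc1)=[CH2:5].[N:1]#[N:8]`, and start with what sits on the atoms that react. C6 carries a phenyl group and one hydrogen, and it is the stereocentre of the reactant. C5 is a methylene carbon with two hydrogens. C7, next to C5, carries the difluoromethyl group, a carbon with two fluorines and one hydrogen. C2, between C7 and C6, carries one hydrogen and nothing else. And the two nitrogens? N1 and N8 carry no substituent at all: N1 is bound to C6, N8 is bound to C5, and the two nitrogens are joined by a double bond.

So what is the reactant as a whole? Walk round it and you pass C7, C2, C6, N1, N8 and C5, then arrive back at C7. The molecule is a six-membered ring of four carbons and two nitrogens, with a carbon-carbon double bond on one side and a nitrogen-nitrogen double bond on the other. The step drawn here, read from left to right, is a retro-Diels-Alder loss of dinitrogen from a 3,6-dihydropyridazine to a diene.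

What has to happen, bond by bond? Two bonds break, C6-N1 and C5-N8, and these are the only links between the nitrogens and the carbons of the ring. The pair N1 and N8 leaves as dinitrogen, `[N:1]#[N:8]`, and N8-N1, a double bond on the left of the arrow, is a triple bond on the right. Now turn to the carbons. C6-C2, a single bond in the reactant, rises to a double bond. C7-C5 rises to a double bond as well. C2-C7, the double bond of the ring, drops to a single bond.

What is left of the ring is an open chain, the diene `[CH2:5]=[C:7](/[CH:2]=[CH:6]/c1ccccc1)C(F)F`. Where have the groups gone? Each stays on the atom that carried it. The phenyl group is still on C6, which has stopped being a stereocentre and now stands at one end of the diene, with its double bond drawn trans. The difluoromethyl group is still on C7, an inner carbon of the diene. C5 is now the methylene end. Read along the chain and you meet C5, C7, C2 and C6, with a double bond at each end and the single bond C2-C7 in the middle.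

At B3LYP-D3(BJ)/def2-SVP in the gas phase: electronic energies, counted from the minimum at the reactant end of the path; a bond's progress is the share made of its change in Wiberg bond order between the path's two ends. 6.1 kcal/mol is the barrier, -36.2 kcal/mol the reaction energy. The saddle point has C6-N1 at 1.96 Å (bond order 0.51) and C5-N8 at 1.66 Å (bond order 0.73). On the mean the two breaking bonds have come 34% of their way at the saddle point; the 274 steps of its class computed alike show a median of 38%, eight of ten between 35% and 41%: this step lies at the lower edge of that span, within a point of its end. Of these steps the half with a reaction energy of -31.5 kcal/mol or under has its saddle points at a median of 38%, the other half at 39%: within a point of each other: in this class the two halves do not part; this step is of the more downhill half. Beside two other classes computed alike, from the most downhill on, each with its median reaction energy and the median of how far the bonds have come at its saddle points: this step's class, 274 steps: -31.5 kcal/mol, 38%; a six-electron ring closure of a dienylketene to a cyclohexa-2,4-dienone, 94 steps: -28.2 kcal/mol, 28%; a 1,3-shift of a silyl group from nitrogen to oxygen, 46 steps: +9.2 kcal/mol, 51%. A next step of this step's class has 3 points to allow for around the class's median: eight of ten or more of its steps keep within that.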